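`[CH2:6]=[N+:7]=[N-:4].FC(F)[C:9]#[CH:3]>>FC(F)[C:9]1=[CH:3][N:4]=[N:7][CH2:6]1`

`CN(C)C(=O)[CH:6]=[N+:7]=[N-:4].FC(F)[C:9]#[CH:3]>>CN(C)C(=O)[C@H:6]1[N:7]=[N:4][CH:3]=[C:9]1C(F)F`

The pair shown is made of two reactions of a single class: from left to right as drawn, a 1,3-dipolar cycloaddition of a diazo compound to an alkyne each time.

One change separates the two drawings: where the hydrogen member has a second hydrogen on C6, the dimethylcarbamoyl member has a dimethylcarbamoyl group, bonded through its carbonyl carbon. On the left-hand side of each reaction stand two molecules. One is the diazo compound, a chain C6, N7, N4 with a formal plus charge on N7 and a formal minus charge on N4. The other is the alkyne, with a difluoromethyl group on C9 and a hydrogen on C3. The right-hand side of each is one neutral molecule, a five-membered ring of C6, N7, N4, C3 and C9. In both members the right-hand side has two bonds that the left-hand side lacks: C6-C9 and N4-C3 are new. C6-N7 drops to a single bond, C9-C3 drops to a double bond, and the two formal charges are gone. The changed group sits directly on C6, an atom whose bonds change, on both sides: on the left on the diazo carbon, double-bonded to N7, and on the right on the ring carbon between N7 and C9.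

Two reaction energies within 1.0 kcal/mol of each other are too close to call; otherwise the more negative one is named as the lower; neither kind of energy has structures of its own: structures and harmonic frequencies are those of B3LYP-D3(BJ)/def2-SVP; a reaction energy is, for both members, the difference between the separate, relaxed molecules of the two sides, left-hand side subtracted from right-hand side; what is compared throughout is the reaction energy at B3LYP-D3(BJ)/def2-SVP in the gas phase; each free energy is that of ideal gases at 1 atm and 298.15 K; a product that is one molecule has less free motion than the two reactants had, and only the free energy counts that loss of entropy.

In electronic energy the hydrogen member shows a reaction energy of -58.7 kcal/mol, the dimethylcarbamoyl member one of -55.9 kcal/mol: the hydrogen member is lower in reaction energy by 2.8 kcal/mol.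

For the reaction energy in free energy the calculation returns -41.3 kcal/mol for the hydrogen member and -37.5 kcal/mol for the dimethylcarbamoyl member, so that the hydrogen member lies 3.8 kcal/mol lower.

The difference, the dimethylcarbamoyl member's reaction energy less the hydrogen member's, is itself a reaction energy: that of a formal exchange, the dimethylcarbamoyl member's reaction run forwards and the hydrogen member's run backwards.

From electronic energy to free energy, +17.4 kcal/mol is the shift of the hydrogen member's reaction energy and +18.4 kcal/mol that of the dimethylcarbamoyl member's; the difference between the two changes by 1.0 kcal/mol, from +2.8 kcal/mol to +3.8 kcal/mol.

In this class, where 329 pairs of 315 reactions are counted, one reaction energy shifts by 17.5 kcal/mol and a pair's difference by 0.5 kcal/mol (median sizes); in eight pairs out of ten the difference changes by 1.3 kcal/mol at most; of 261 pairs with a lower member in electronic energy, that member is still the lower in free energy in 231, the other one in none, and the call is too close in 30; this pair was itself counted.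

For one more pair from the class, the difference in electronic energy serves as the estimate in free energy, to within 1.3 kcal/mol eight times out of ten; in 231 of the 261 ranked pairs the lower member stays the same; the 0.5 kcal/mol of a difference compares with 17.5 kcal/mol for a reaction energy on its own: at least double; the 1.3 kcal/mol reflects how the differences scatter, not how accurate the harmonic treatment is.

For this pair the rule is off by 1.0 kcal/mol, a miss within the 1.3 kcal/mol that covers eight pairs in ten; the ranking is the same both times: the hydrogen member lies lower in electronic energy and in free energy.

How often such an estimate holds was counted on some computed cases of the class; for further cases it may hold less often.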